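A: Take a forecaster who saw the structures, the bonds that change, the level, the medium and the question, and no number of the calculation. This is the step it looked at: `CC(C)[C@@:8](C1CCC1)([C:5](=[O:6])[O-:3])[N+:1](=[O:9])[O-:7]>>CC(C)/[C:8](C1CCC1)=[N+:1](\[O-:9])[O-:7].[C:5](=[O:6])=[O:3]`.

B: Name it before we read it.

A: As drawn, from left to right, this step is a loss of carbon dioxide from a nitroacetate anion.

B: What can be read straight off the drawing?

A: C8 carries four groups: the isopropyl group, the cyclobutyl ring, the nitro group through N1 and the carboxylate through C5. C5 holds O6 and O3, and O3 bears the formal negative charge. N1 holds O9 and O7, with a formal positive charge on N1 and a negative one on O7. Only C5-C8 is drawn as breaking, and no bond is drawn as forming. On the right stand carbon dioxide and a species in which C8 is doubly bonded to N1. C8-N1 rises to a double bond, O3-C5 rises to a double bond and N1-O9 drops to a single bond.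

B: So what barrier would someone reason toward from that alone?

A: The forecaster reasoned that the electron pair left on C8 would pass into the nitro group. It argued that this powerful acceptor should ease the loss of carbon dioxide. It expected the alkyl groups on C8 to raise the energy of the developing charge a little. The forecaster argued that the aqueous continuum would stabilize the localized charge of the reactant more than the spread charge of the product. That should hold the barrier up somewhat. The forecaster inferred one figure for the barrier from this balance.

B: And the geometry of the saddle point?

A: The forecaster reasoned that the C5-C8 bond would break over a long stretch. It expected the carboxylate carbon to be nearly linear before the fragments separated. It assumed that the step would be close to thermoneutral. It assumed also that charge transfer would stand about midway at the saddle point. The forecaster concluded that the transition state should be central.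

B: Now the calculation. Begin with the bond that breaks. How long does it get?

A: The optimised structures have C5-C8 at 1.59 Å at the reactant end of the path and then C5-C8 at 2.29 Å at the transition state. The forecast of 2.10 Å for C5-C8 is 0.19 Å shorter than the calculated value.

B: How high is the climb?

A: What follows is enthalpy at ωB97M-V/def2-TZVP on geometries from B3LYP-D3(BJ)/ma-def2-SVP (with p functions on hydrogen) in a conductor-like polarizable continuum model of water, with each barrier counted from the reactant at its lowest located minimum, wherever nothing else is named; the geometries were optimised in that medium too. Level after level on the same structures (the saddle point and the minima on both sides, from B3LYP-D3(BJ)/ma-def2-SVP (with p functions on hydrogen)), the barrier in enthalpy above the reactant at its lowest located minimum in a conductor-like polarizable continuum model of water reads 14.1 kcal/mol at B3LYP-D3(BJ)/ma-def2-SVP (with p functions on hydrogen), 17.5 kcal/mol at M06-2X/def2-TZVP, 15.0 kcal/mol at PBE0-D3(BJ)/def2-TZVP, 16.9 kcal/mol at ωB97X-D/def2-TZVP and 19.2 kcal/mol at ωB97M-V/def2-TZVP. The blind forecast of 24.0 kcal/mol for the barrier in enthalpy above the reactant at its lowest located minimum at ωB97M-V/def2-TZVP//B3LYP-D3(BJ)/ma-def2-SVP (with p functions on hydrogen) in a conductor-like polarizable continuum model of water lies 4.8 kcal/mol over the calculated value.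

B: What is the continuum worth on that climb?

A: Going from the gas phase to a conductor-like polarizable continuum model of water at B3LYP-D3(BJ)/ma-def2-SVP (with p functions on hydrogen), both on the geometries optimised in a conductor-like polarizable continuum model of water, in electronic energy, raises the barrier, counted from the reactant at its lowest located minimum, by 5.6 kcal/mol.

B: And with the other two continua?

A: Going from the gas phase to a conductor-like polarizable continuum model of acetonitrile at B3LYP-D3(BJ)/ma-def2-SVP (with p functions on hydrogen), both on the geometries optimised in a conductor-like polarizable continuum model of water, in electronic energy, raises the barrier, counted from the reactant at its lowest located minimum, by 5.5 kcal/mol. Going from the gas phase to a conductor-like polarizable continuum model of dichloromethane at B3LYP-D3(BJ)/ma-def2-SVP (with p functions on hydrogen), both on the geometries optimised in a conductor-like polarizable continuum model of water, in electronic energy, raises the barrier, counted from the reactant at its lowest located minimum, by 5.0 kcal/mol.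

B: Where does the step as a whole end up?

A: Its balance comes to a 13.2 kcal/mol reaction energy in enthalpy between the separate, relaxed molecules of the two sides at ωB97M-V/def2-TZVP//B3LYP-D3(BJ)/ma-def2-SVP (with p functions on hydrogen) in a conductor-like polarizable continuum model of water. At this level, and counted this way, the step is further uphill than the nearly thermoneutral one that the forecaster assumed.

B: That leaves the look of the saddle point. How far have the bonds come there?

A: By bond order is meant the Wiberg bond order in the IAO basis, by charge the IAO charge, at B3LYP-D3(BJ)/ma-def2-SVP (with p functions on hydrogen). The path runs in one stage. Around C5 the computed structure shows a C5-C8 bond order of 0.23 at the transition state, an O3-C5 bond order of 1.79 and a C5-O6 bond order of 1.78. Around N1 stand a C8-N1 bond order of 1.24, an N1-O9 bond order of 1.26 and an N1-O7 bond order of 1.27.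

B: And the breaking bond by itself, as a share of its whole change?

A: C5-C8 has made 73% of its change in bond order. The blind forecast that the transition state would be central does not hold: the saddle point is late.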